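`CC(C)(C)O[C:1]1=[CH:5][C@H:9](C)[N:6]=[N:2][CH2:3]1`

The bonds to be broken are C9-N6 and C3-N2, and the bonds that change their order are C9-C5, C1-C3, N2-N6 and C5-C1, in the reaction `CC(C)(C)O[C:1]1=[CH:5][C@H:9](C)[N:6]=[N:2][CH2:3]1>>CC(C)(C)O[C:1](/[CH:5]=[CH:9]/C)=[CH2:3].[N:2]#[N:6]`. As drawn, from left to right, this step is a retro-Diels-Alder loss of dinitrogen from a 3,6-dihydropyridazine to a diene.

The reactant, `C[C@H:9]1[CH:5]=[C:1](OC(C)(C)C)[CH2:3][N:2]=[N:6]1`, is a six-membered ring of four carbon atoms and two nitrogen atoms. Going round it from the oxygen-bearing carbon, C1 is joined by a double bond to C5, C5 by a single bond to C9, C9 by a single bond to N6, N6 by a double bond to N2, N2 by a single bond to C3, and C3 by a single bond back to C1. C1 carries a tert-butoxy group through its oxygen and bears no hydrogen. C5 bears one hydrogen. C9 bears one hydrogen and a methyl group, and it is the one stereocentre of the ring. C3 is a methylene carbon. N2 and N6 carry no substituent.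

C9-N6 and C3-N2 break, and the ring opens at these two places. N2-N6 rises to a triple bond, and the two nitrogen atoms leave as dinitrogen, `N#N`. C9-C5 rises to a double bond, C1-C3 rises to a double bond, and C5-C1 drops to a single bond. The product `[CH2:3]=[C:1](/[CH:5]=[CH:9]/C)OC(C)(C)C` is an open chain in which C3 is now a methylene end, C1 keeps the tert-butoxy group, and C9 bears the methyl group on a new double bond drawn E.

Both barriers are electronic energies in the gas phase, counted from the reactant at its lowest located minimum, on geometries from B3LYP-D3(BJ)/def2-SVP. 9.0 kcal/mol at B3LYP/def2-SVP, 9.4 kcal/mol at B3LYP-D3(BJ)/def2-SVP: this step's barrier moves by +0.4 kcal/mol between the two. For that change the class's median is -0.2 kcal/mol over 326 steps computed alike; eight of ten lie between -0.8 kcal/mol and +0.4 kcal/mol; this step lies at the upper edge of that span. The class's median move, -0.2 kcal/mol, is small: what counts on a next step of this class computed alike is the allowance: the barrier at B3LYP/def2-SVP with the median added came within 0.6 kcal/mol of the barrier at B3LYP-D3(BJ)/def2-SVP in eight of ten or more of these steps. Held against this step: the sum, 8.8 kcal/mol, lies 0.6 kcal/mol from the barrier at B3LYP-D3(BJ)/def2-SVP, 9.4 kcal/mol: inside the allowance.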